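`COC(OC)[C:3]1=[C:4](C)[CH2:1][S:9](=O)(=O)[CH2:7]1>>COC(OC)[C:3]([C:4](C)=[CH2:1])=[CH2:7].O=[S:9]=O`

`CO[C:3]1=[C:4](C)[CH2:1][S:9](=O)(=O)[CH2:7]1>>CO[C:3]([C:4](C)=[CH2:1])=[CH2:7].O=[S:9]=O`

As drawn, from left to right, either reaction is a cheletropic loss of sulfur dioxide from a 3-sulfolene to a diene.

The single change between the two structures is the group on C3: the dimethoxymethyl member carries there a carbon with two methoxy groups and one hydrogen, bonded to C3 through that carbon, and the methoxy member carries a methoxy group, bonded to C3 through its oxygen. Everything else is the same in the two reactants. Each is a five-membered ring of C1, C4, C3, C7 and S9, with a double bond between C3 and C4, a methyl group on C4, methylene carbons at C1 and C7, and two oxygens on the sulfur S9. In either reaction two bonds break, C1-S9 and C7-S9, and no new bond joins atoms that were apart. In the same step C1-C4 rises to a double bond, C3-C7 rises to a double bond and C3-C4 drops to a single bond. The changed group sits on C3, an atom with two bonds that change order; C3 stands next to C7, whose bond to S9 breaks, and C1 lies two bonds off, through C4. The products are sulfur dioxide, holding S9 and its two oxygens, and an open-chain diene with double bonds at C1-C4 and C3-C7, which keeps the methyl group on C4 and the varied group on C3.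

Gaps of 1.0 kcal/mol or less are left uncalled; the energies in both media rest on the geometries optimised in the gas phase; the kind of energy and the level stay the same throughout: electronic energy, at B3LYP-D3(BJ)/def2-SVP; for either member a barrier is the height above the reactant at its lowest located minimum. In the gas phase the barrier is 19.6 kcal/mol for the dimethoxymethyl member and 17.9 kcal/mol for the methoxy member, a gap of 1.7 kcal/mol with the methoxy member as the lower. The dimethoxymethyl member comes to a barrier of 20.6 kcal/mol in a conductor-like polarizable continuum model of toluene, the methoxy member to one of 18.1 kcal/mol, a gap of 2.5 kcal/mol with the methoxy member as the lower. The barriers move by +1.0 kcal/mol for the dimethoxymethyl member and by +0.2 kcal/mol for the methoxy member between the gas phase and the conductor-like model of toluene; taken as the methoxy member's barrier less the dimethoxymethyl member's, the gap is -1.7 kcal/mol in the gas phase and -2.5 kcal/mol in the conductor-like model of toluene, a move of 0.8 kcal/mol. Over 397 counted pairs, made of 293 reactions of this class, the same change of medium moves a barrier by 0.6 kcal/mol in the median and a pair's gap by 0.4 kcal/mol, sizes without sign; eight of ten gaps move by 0.8 kcal/mol or less; of the 225 pairs whose gap is called in the gas phase, the order is kept in the conductor-like model of toluene by 197, turned round by none and too close to call for 28; this pair is one of those counted. As for a further pair of this class, what the gap is in the gas phase serves as the estimate in the conductor-like model of toluene, and 0.8 kcal/mol is what eight of ten keep within; a barrier by itself moves by 0.6 kcal/mol in the median, more than a gap (0.4 kcal/mol) but less than twice as far; the 0.8 kcal/mol comes from the spread of the gaps' moves and holds nothing of the error of the continuum model. This pair's own move of the gap, 0.8 kcal/mol, lies within the 0.8 kcal/mol of eight in ten; the pair's order holds: the methoxy member has the lower barrier in the gas phase and in the conductor-like model of toluene.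

How often such an estimate holds was counted on some computed cases of the class; for further cases it may hold less often.

Outside that comparison, on the same geometries, the more reliable ωB97M-V/def2-TZVP gives gas-phase barriers of 34.1 kcal/mol for the dimethoxymethyl member and 31.4 kcal/mol for the methoxy member.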